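The forecaster had the structures, the bonds that change and the question in front of it, and it had no number from any calculation. The drawing it worked from is this: `c12[c:10]([cH:6][c:1]([O:7][C:9]([CH:3]=[CH2:2])(C)C)nc2n(-c2ccc(S(=O)(=O)N)cc2)nc1-c1ccccc1)N>>c1(ccc(cc1)-n1c2c(=[C:10]([C@H:6]([C:1](=[O:7])N=2)[CH2:2][CH:3]=[C:9](C)C)N)c(n1)-c1ccccc1)S(N)(=O)=O`. As drawn, the step is a Claisen rearrangement of an allyl aryl ether.

Reading the drawing, O7 links C1 of the fused ring system to C9, and C9 carries two methyl groups and the vinyl group made of C3 and C2. C10 bears the amino group, and C6 is the ring carbon with a hydrogen, between C1 and C10. The phenyl group and the aryl group with the sulfonamide are drawn the same on both sides. In the product C2-C6 forms and C9-O7 breaks. O7 is a carbonyl oxygen on C1, and the double bond lies between C3 and C9.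

The forecaster reasoned that disturbing the fused ring would be the main reason for a high barrier. Several features should lower that barrier. The two methyl groups should weaken the bond from C9 to O7 and should stabilize the positive character developing at C9. The amino group should make C6 electron rich and should help it attack C2. The electron-poor ring should make the oxygen-bound fragment a better leaving partner. The new alkene in the product should help as well. The forecaster pictured a dissociative transition state, with an allyl fragment held over an aryloxy fragment. It expected the tertiary carbon to stretch the breaking bond. The forecaster assumed the new bond would form late, and it expected C2-C6 to remain long.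

Now the calculation. Behind energies and coordinates stands a neural network potential, OrbMol v2. Gas-phase electronic energy is meant, measured from the minimum on the reactant side.

The drawn change comes with a 9.1 kcal/mol reaction energy between the path's two minima. For the climb itself, the computation yields a barrier that comes to 36.5 kcal/mol. The blind guess of 30.0 kcal/mol for the barrier lies 6.5 kcal/mol under the calculated value. The barrier is that of one initial conformer.

Next, the bonds at the transition state. The bond orders are Wiberg's, by GFN2-xTB. The two bonds drawn as changing appear there as C2-C6 with a bond order of 0.33 at the saddle and C9-O7 with a bond order of 0.25. Around C1 and C6, the same structure shows C1-C6 with a bond order of 1.14, C6-C10 with a bond order of 1.26 and O7-C1 with a bond order of 1.45. On the other side of the six atoms, it shows C3-C9 with a bond order of 1.39 and C2-C3 with a bond order of 1.50.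

The lengths come last. The forming bond appears with C2-C6 measuring 1.57 Å at the path's product end and C2-C6 measuring 2.19 Å at the saddle. The guess of 2.45 Å for C2-C6 is 0.26 Å longer than the calculated value. For the breaking bond, the optimised structures have C9-O7 measuring 1.46 Å at the reactant end and C9-O7 measuring 2.13 Å at the saddle. The guess of 2.40 Å for C9-O7 is 0.27 Å longer than the calculated value. The potential aims to copy ωB97M-V with def2-TZVPD. To agree with DFT on similar steps, the energy of the saddle point was lowered by three tenths of a kcal/mol.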